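Which bonds change between which atoms in the step `C[C:5]12C[CH:6]1[C:9](=O)[NH:7]2>>C[C:5]1=[CH:6]C1.O=[C:9]=[NH:7]`, and what does each reacting atom bear once it is over?

A methyl group sits on C5, one hydrogen on C6, one hydrogen on N7, and a carbonyl oxygen on C9.

In this step a carbon-carbon bond breaks, a carbon-nitrogen bond breaks, a carbon-carbon single bond becomes a double bond and a carbon-nitrogen single bond becomes a double bond; the steps of its class, steps that start from one molecule, taken from two public data sets and computed anew, all share this pattern of bonds between the same elements.

The class takes in which changing bonds share an atom and leaves out all else in a structure; in size the members go up to 9 non-hydrogen atoms.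

The reactant is a bicyclic lactam. Its four-membered ring consists of C5, C6, C9 and N7 and contains the amide unit, with N7 joined to the carbonyl carbon C9. Its three-membered ring consists of C5, C6 and one methylene carbon, and the two rings share the C5-C6 bond, which makes C5 and C6 the ring-fusion carbons. Two bonds break: C6-C9, between a ring-fusion carbon and the carbonyl carbon, and C5-N7, between the other ring-fusion carbon and the nitrogen. The step ends in two separate molecules. In methylcyclopropene, C5-C6 rises to a double bond inside the three-membered ring, with the methyl group on C5 and one hydrogen on C6. In isocyanic acid, N7-C9 rises to a double bond, C9 bears a double bond to N7 and a double bond to oxygen, and N7 bears one hydrogen.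

One level throughout, B3LYP-D3(BJ)/def2-SVP, gas phase, geometries and harmonic frequencies included; in this class one molecule passes through the saddle point; each barrier is taken from the minimum at the reactant end of the path.

No vibration is ever at rest; what all of them keep at absolute zero is the zero-point energy, and its change enters the barrier.

This step's barrier: 57.8 kcal/mol in electronic energy, 54.2 kcal/mol with zero-point energy; the correction is -3.6 kcal/mol.

Over 77 counted steps of the class: a median correction of -3.1 kcal/mol, -3.9 kcal/mol to -1.9 kcal/mol for four in five; this step's correction lies inside that range.

Taking 3.1 kcal/mol off the electronic barrier of each of these steps gave the one with zero-point energy to within 1.2 kcal/mol in at least four cases in five: the margin to keep.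

Tried on this step: 57.8 kcal/mol with 3.1 kcal/mol taken off comes to 54.7 kcal/mol; the calculation gives 54.2 kcal/mol: 0.5 kcal/mol off, inside the margin.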